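Let me read the two drawings. `[O:8]=[C:9]1[O:6][C:3](c2ccccc2)=[C:7](C(F)(F)F)[C:1]1=[O:4]` and `[O:8]=[C:9]1[O:6][C:3](c2ccccc2)=[C:7](C2CCC2)[C:1]1=[O:4]` are the same five-membered ring, with a phenyl group and two carbonyl groups on it. The one difference is the group on C7: trifluoromethyl in one member, cyclobutyl in the other. C7 sits between C3, which carries the phenyl group, and C1, which carries a carbonyl oxygen.

Now the bonds. O6-C9 breaks. C9-C1 breaks. C9 leaves with O8 as carbon monoxide. What stays behind is a ketene with a benzoyl group on C7. C7 itself breaks no bond. It stands right next to C1, and C1 loses its bond to C9. So the change sits next to a reacting atom, on no breaking bond.

What should the change do? The forecaster reasoned that the trifluoromethyl group would raise the energy of the starting ring. It reasoned that the same group would stabilize the forming ketene. It argued that the transition state would already have much ketene character. It expected both effects to push the barrier down. It reasoned that the cyclobutyl group would do the opposite on both counts. The forecaster expected the trifluoromethyl member to have the lower barrier, by a clear margin.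

Unless something else is named, an energy here is an electronic energy at ωB97M-V/def2-TZVP on geometries from B3LYP-D3(BJ)/def2-SVP in the gas phase, and a barrier is counted from the reactant at its lowest located minimum. On the ordering of the pair, the blind forecast that the trifluoromethyl member would have the lower barrier holds: the barrier in electronic energy above the reactant at its lowest located minimum at ωB97M-V/def2-TZVP//B3LYP-D3(BJ)/def2-SVP in the gas phase for the trifluoromethyl member, 29.7 kcal/mol, is lower than that for the cyclobutyl member, 32.2 kcal/mol. On the size of the gap, the blind forecast of 2.5 kcal/mol for the gap by which the trifluoromethyl member would lie below the other, both barriers taken in electronic energy above the reactant at its lowest located minimum at ωB97M-V/def2-TZVP//B3LYP-D3(BJ)/def2-SVP in the gas phase, came out exactly right, which counts as a hit. My anchor for the pair: the barrier in electronic energy above the reactant at its lowest located minimum at ωB97M-V/def2-TZVP//B3LYP-D3(BJ)/def2-SVP in the gas phase of the trifluoromethyl member lies 2.5 kcal/mol below that of the cyclobutyl member.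

Now I open the transition states. By bond order is meant the Wiberg bond order in the IAO basis, by charge the IAO charge, at B3LYP-D3(BJ)/def2-SVP. The group stands next to C1. The bond to ask about next is C9-C1, and then O6-C9. The two members are about the same in the share of its change in bond order that O6-C9 has made, the share of its change in bond order that C9-C1 has made, the charge on O6 and the charge on C9, all at the transition state. For the cyclobutyl member I note this as well: at the transition state of the cyclobutyl member, C9-C1 is less advanced than O6-C9. Across the pair, the transition state is late in both members.

What differs? I go back to C1, the atom beside C7. The charge on C1 at the transition state of the trifluoromethyl member, 0.45 e, is more positive than that at the transition state of the cyclobutyl member, 0.42 e.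

I commit to that and move on to where the step ends. Each side gives carbon monoxide and a ketene. The reaction energy in electronic energy between the separate, relaxed molecules of the two sides at ωB97M-V/def2-TZVP//B3LYP-D3(BJ)/def2-SVP in the gas phase for the trifluoromethyl member, 14.3 kcal/mol, is lower than that for the cyclobutyl member, 15.9 kcal/mol.

One check remains, on the level that made the geometries: the barrier in electronic energy above the reactant at its lowest located minimum at B3LYP-D3(BJ)/def2-SVP in the gas phase for the cyclobutyl member, 34.2 kcal/mol, is higher than that for the trifluoromethyl member, 32.1 kcal/mol.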